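I start with what is drawn. The reactant is `C[N:3]([NH:6][C:4](N)=O)[CH3:5]`. N3 carries two methyl groups and is bonded to N6. N6 bears one hydrogen and is bonded to the carbonyl carbon C4. C4 also holds an amino group and the carbonyl oxygen. C5 is the carbon of one of the methyl groups on N3, and H5 is one of its hydrogens.

Now the products. One is `[H]/[N:6]=[N+:3](/C)[CH2-:5]`, the other is `N[CH:4]=O`. I compare atom by atom. H5 ends up on C4, so C4-H5 forms. H5 leaves its methyl carbon, so C5-H5 breaks. The carbonyl carbon departs from the nitrogen that held it, so N6-C4 breaks. That is three bonds made or cut as drawn. In the nitrogen fragment, N3 is drawn with a positive formal charge and C5 with a negative one, and N3-N6 rises to a double bond.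

I trace the reacting atoms at the saddle point: C5, N3, N6, C4, H5, and back to C5. That is a ring of five atoms. I commit to that picture of the step.

The saddle point and the minima on both sides were optimised at B3LYP-D3(BJ)/def2-SVP. Every other level is a single point on those geometries. What is open? How high is the climb at the geometry's own level? What do the other three levels give for the same climb? How far does the number move from one level to the next?

I need a convention before any energy: what follows is electronic energy at B3LYP-D3(BJ)/def2-SVP in the gas phase wherever nothing else is named, with each barrier counted from the minimum at the reactant end of the path.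

Barriers come next, one level after another. The calculation gives this: with the saddle point and the minima on both sides kept as optimised at B3LYP-D3(BJ)/def2-SVP, the barrier in electronic energy above the minimum at the reactant end of the path in the gas phase comes to 68.3 kcal/mol at B3LYP-D3(BJ)/def2-SVP, 68.3 kcal/mol at B3LYP/def2-SVP, 73.9 kcal/mol at M06-2X/def2-TZVP and 72.7 kcal/mol at ωB97M-V/def2-TZVP.

Then the reaction energies, in the same order. At the geometry's own level the calculation gives a 39.6 kcal/mol reaction energy in electronic energy between the minima at the two ends of the path at B3LYP-D3(BJ)/def2-SVP in the gas phase. Next I find a 37.9 kcal/mol reaction energy in electronic energy between the minima at the two ends of the path at B3LYP/def2-SVP//B3LYP-D3(BJ)/def2-SVP in the gas phase. Then comes a 39.6 kcal/mol reaction energy in electronic energy between the minima at the two ends of the path at M06-2X/def2-TZVP//B3LYP-D3(BJ)/def2-SVP in the gas phase. The fourth level gives a 40.1 kcal/mol reaction energy in electronic energy between the minima at the two ends of the path at ωB97M-V/def2-TZVP//B3LYP-D3(BJ)/def2-SVP in the gas phase.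

Now the shifts in the barrier, again in the same order. By the calculation, set against B3LYP-D3(BJ)/def2-SVP, B3LYP/def2-SVP//B3LYP-D3(BJ)/def2-SVP moves the barrier, counted from the minimum at the reactant end of the path, by 0.0 kcal/mol, which counts as about the same, both in electronic energy in the gas phase. Moving on, set against B3LYP-D3(BJ)/def2-SVP, M06-2X/def2-TZVP//B3LYP-D3(BJ)/def2-SVP raises the barrier, counted from the minimum at the reactant end of the path, by 5.6 kcal/mol, both in electronic energy in the gas phase. For the remaining level, set against B3LYP-D3(BJ)/def2-SVP, ωB97M-V/def2-TZVP//B3LYP-D3(BJ)/def2-SVP raises the barrier, counted from the minimum at the reactant end of the path, by 4.4 kcal/mol, both in electronic energy in the gas phase.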